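`C[C:2](C)=[N+:3]=[N-:9].CCO[CH:7]=[C:4](C)C>>CCO[C@@H:7]1[N:9]=[N:3][C:2](C)(C)[C:4]1(C)C`

`C[C:2](C)=[N+:3]=[N-:9].C[C:4](C)=[CH:7]CC#N>>C[C:2]1(C)[N:3]=[N:9][C@@H:7](CC#N)[C:4]1(C)C`

Read from left to right, both reactions drawn here are of one class: each is a 1,3-dipolar cycloaddition of a diazo compound to an alkene.

The single change between the two structures lies on C7: in the ethoxy member this alkene carbon bears an ethoxy group, joined through its oxygen, and in the cyanomethyl member it bears a cyanomethyl group, joined through its methylene carbon, on which the cyano group stands. The diazo compound is the same in both members. It has two methyl groups on C2 and a chain that runs from C2 through N3 to N9, with a formal positive charge on N3 and a formal negative charge on N9. In each alkene, C4 carries two methyl groups and C7 carries one hydrogen beside the varied group. For both members, C2-C4 forms and N9-C7 forms, while C2-N3 drops to a single bond and C4-C7 drops to a single bond. The varied group therefore sits directly on a reacting atom, C7, which takes the new bond to N9. Each product is an uncharged five-membered ring running C2, N3, N9, C7, C4, with a double bond between N3 and N9 and two methyl groups on each of C2 and C4.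

A barrier means, for both members, the height above the separated molecules; one set of geometries, from the gas phase, serves both media; gaps of 1.0 kcal/mol or less are left uncalled; the numbers compared are electronic energies at B3LYP-D3(BJ)/def2-SVP.

In the gas phase the barrier is 14.3 kcal/mol for the ethoxy member and 10.6 kcal/mol for the cyanomethyl member, a gap of 3.7 kcal/mol with the cyanomethyl member as the lower.

The barriers in a conductor-like polarizable continuum model of acetonitrile are 16.0 kcal/mol for the ethoxy member and 13.2 kcal/mol for the cyanomethyl member; the gap is 2.8 kcal/mol, and the lower barrier is the cyanomethyl member's.

Between the gas phase and the conductor-like model of acetonitrile the two barriers move by +1.7 kcal/mol (the ethoxy member) and +2.6 kcal/mol (the cyanomethyl member); the gap, the cyanomethyl member's barrier less the ethoxy member's, goes from -3.7 kcal/mol to -2.8 kcal/mol: a move of 0.9 kcal/mol.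

Taking the counted pairs of the class together, 142 pairs of 162 reactions, by size, the median move is 0.8 kcal/mol for a barrier and 0.5 kcal/mol for a gap, and eight gaps of ten move by 1.1 kcal/mol or less; where the gap is called in the gas phase, in 118 pairs, the order holds in the conductor-like model of acetonitrile in 112, turns in none and is too close to call in 6; this pair is one of those counted.

With a further pair of the class in view, what the gap is in the gas phase serves as the estimate in the conductor-like model of acetonitrile, and eight of ten stay within 1.1 kcal/mol of that; against a gap's 0.5 kcal/mol, a barrier's own median move is 0.8 kcal/mol: more, but not twice as much; what is counted is what the change of medium does to a pair's gap, not the error of the continuum model.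

The gap of this pair moves by 0.9 kcal/mol, which lies within the 1.1 kcal/mol that covers eight cases of ten; the pair's order holds: the cyanomethyl member has the lower barrier in the gas phase and in the conductor-like model of acetonitrile.

How often such an estimate holds was counted on some computed cases of the class; for further cases it may hold less often.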